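Start with the groups you can read off the drawing, `C[C:9]12O[CH:8]1[CH:6]2[CH:4]=O>>C[C:9]1=[CH:6][CH:8]([CH:4]=O)O1`: a methyl group on C9, a formyl group on C6, and one oxygen joined to both C9 and C8. Its class: steps of two public data sets, computed anew, in which bonds between the same elements form, break and change their order in the same pattern.

What is the reactant, then? It is a bicyclic molecule in which two three-membered rings share the bond C9-C8: one ring holds the carbons C9, C8 and C6, the other holds C9, C8 and the oxygen. Which atoms carry hydrogen? C8 and C6 each bear one, C9 bears none, and C4, the formyl carbon, bears one beside its own oxygen. And what are the neighbours of C6? It is bonded to C8, to C9, to C4 and to its hydrogen.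

Which bonds have to change? Read the two sides of the arrow. C6-C4 breaks and C8-C4 forms. C9-C8, the bond shared by the two rings, breaks as well. C9-C6 rises to a double bond. The methyl group stays on C9, and the oxygen keeps its bonds to C9 and C8 on both sides of the arrow.

What is new in the product? It has one four-membered ring, made of C9, C6, C8 and the oxygen, with a double bond inside it, and C8 now bears the formyl group.

Barriers from the minimum at the reactant end of the path, in electronic energy, in the gas phase, on geometries optimised at B3LYP-D3(BJ)/def2-SVP. This step's barrier reads 40.6 kcal/mol at B3LYP/def2-SVP and 40.4 kcal/mol at B3LYP-D3(BJ)/def2-SVP, a move by -0.2 kcal/mol. Among the 413 steps of its class computed alike the median move is -0.5 kcal/mol; between -1.3 kcal/mol and +0.1 kcal/mol lie eight of ten: this step lies inside that span. Between B3LYP/def2-SVP and B3LYP-D3(BJ)/def2-SVP the class's median move is small, -0.5 kcal/mol: on a next step of this class computed alike it is the allowance that counts: 0.8 kcal/mol around the barrier at B3LYP/def2-SVP with the median added, as in eight of ten or more of these steps. On this step itself 40.6 kcal/mol with the median added gives 40.1 kcal/mol, 0.3 kcal/mol from the 40.4 kcal/mol at B3LYP-D3(BJ)/def2-SVP: within that allowance; taken as it is, the barrier at B3LYP/def2-SVP misses that at B3LYP-D3(BJ)/def2-SVP by 0.2 kcal/mol; this step is one of the 413 steps counted.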